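The bonds to make and break can be read straight off the reaction as drawn: `COC(=O)[C:6]#[N+:7][S-:1].C=CC(=O)[CH:4]=[CH2:3]>>C=CC(=O)[C@@H:4]1[S:1][N:7]=[C:6](C(=O)OC)[CH2:3]1`. As drawn, from left to right, this step is a 1,3-dipolar cycloaddition of a nitrile sulfide to an alkene.

Two new bonds are needed: C6-C3 forms and S1-C4 forms. Nothing is cut outright. Instead, two multiple bonds give up one bond each: the triple bond C6-N7 drops to a double bond, and the double bond C3-C4 drops to a single bond.

Take the partners one at a time. The nitrile sulfide `COC(=O)[C:6]#[N+:7][S-:1]` is a chain of three reacting atoms, C6, N7 and S1, drawn with a formal plus charge on N7 and a formal minus charge on S1. S1 carries nothing but its bond to N7. C6 carries one substituent, the carbonyl carbon of a methyl ester group.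

The alkene partner `C=CC(=O)[CH:4]=[CH2:3]` is divinyl ketone: a carbonyl group with a vinyl group on each side. One of those vinyl groups reacts, the one made of C3 and C4. C4 is the inner carbon, with one hydrogen, and it sits directly on the ketone carbonyl. C3 is the outer carbon, a plain methylene end with two hydrogens and no other substituent.

The connections pair up like this: the ester-bearing C6 goes to the methylene end C3, and the sulfur S1 goes to the carbonyl-bearing C4.

The product `C=CC(=O)[C@H:4]1[CH2:3][C:6](C(=O)OC)=[N:7][S:1]1` has one five-membered ring, running through S1, N7, C6, C3 and C4 and back to S1. The formal charges are gone: the product is drawn neutral at every atom. N7 is double-bonded to C6, which still holds the ester group. C3 is now the methylene group of the ring, between C6 and C4. C4 has four different substituents, namely hydrogen, S1, C3 and the acyl group, and it is drawn as a single stereocentre. The acyl group keeps its ketone carbonyl and its untouched vinyl group, so an alkene is still there in the product, one atom removed from the ring.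

At B3LYP-D3(BJ)/def2-SVP in the gas phase: electronic energies, counted from the complex of the two partners; a bond's progress is the share made of its change in Wiberg bond order between the path's two ends. The step has a barrier of 6.6 kcal/mol and a reaction energy of -38.8 kcal/mol. The saddle point in numbers: C6-C3 2.25 Å (bond order 0.25) and S1-C4 2.93 Å (bond order 0.15). There the two forming bonds have come 21% of their way on the mean; in its class, 410 steps computed alike, the median is 27% and eight of ten lie between 22% and 32%: this step lies at the lower edge of that span, within a point of its end. Halved at the median of their reaction energies, -33.6 kcal/mol, these steps show a median of 26% at the saddle points of the more downhill half and of 29% in the other half: in this class the bonds have come less far at the saddle points of the more downhill steps; this step is of the more downhill half. Beside two other classes computed alike, from the most downhill on, each with its median reaction energy and the median of how far the bonds have come at its saddle points: this step's class, 410 steps: -33.6 kcal/mol, 27%; a transfer of two hydrogens from formic acid to an imine, drawn as one step, 37 steps: -17.3 kcal/mol, 50%; a Nazarov cyclisation, 34 steps: -2.8 kcal/mol, 45%. On a next step of this step's class allow for 5 points to either side of the class's median: eight of ten or more of its steps lie within that; less far the more downhill that next step is. B3LYP-D3(BJ)/def2-SVP puts this step's reaction energy too high: on the same geometries ωB97M-V/def2-TZVP gives -50.0 kcal/mol. At ωB97M-V/def2-TZVP the median reaction energy for this step's class would be about -44 kcal/mol in place of -33.6 kcal/mol.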